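`O=c1o[cH:1][cH:9][cH:3][cH:4]1.O=[N+]([O-])c1ccc([C:7]#[CH:5])cc1>>O=C1O[C@H:1]2[CH:9]=[CH:3][C@@H:4]1[C:7](c1ccc([N+](=O)[O-])cc1)=[CH:5]2`

`O=c1o[cH:1][cH:9][cH:3][cH:4]1.[CH:7]#[CH:5]>>O=C1O[C@H:1]2[CH:9]=[CH:3][C@@H:4]1[CH:7]=[CH:5]2`

Taken from left to right as drawn, the one reaction is a Diels-Alder reaction of a 2-pyrone with an alkyne and so is the other.

Both reactions start from the same pyrone, a ring of five carbons and one oxygen. C1 is the ring carbon bonded to the ring oxygen, and C4 is the ring carbon bonded to the carbonyl carbon. Beside the pyrone on each left-hand side stands an alkyne, with its triple bond between C7 and C5. Each right-hand side is one molecule, a bridged bicyclic lactone.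

The bond changes are the same in both reactions. The right-hand side has two bonds that the left-hand side lacks, C4-C7 and C1-C5, and each joins a pyrone carbon to an alkyne carbon. No bond is gone altogether. C7-C5 goes from a triple to a double bond, C9-C1 and C4-C3 drop to single bonds, and C3-C9 rises to a double bond. The carbonyl carbon and the ring oxygen now form a bridge between C4 and C1.

The one group changed stands on C7. In the 4-nitrophenyl member, C7 carries a 4-nitrophenyl group, bonded through a benzene ring carbon; in the hydrogen member, C7 carries a hydrogen, and the alkyne is ethyne. On the left-hand side, the group sits on an alkyne carbon. On the right-hand side, it sits on the same atom, now a carbon of the C7-C5 double bond and bonded to C4 as well. The group therefore stands directly on an atom whose bonds change, on both sides. Its nitro group is further off, para to the ring carbon attached to C7.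

The four numbers rest on the structures optimised at B3LYP-D3(BJ)/def2-SVP; the reaction energies compared are electronic ones, for the gas phase; which member has the lower, that is the more negative, reaction energy is said only for differences above 1.0 kcal/mol; both reaction energies are defined alike: the difference between the separate, relaxed molecules of the two sides, with the left-hand side subtracted.

The 4-nitrophenyl member has a reaction energy of -34.1 kcal/mol at M06-2X/def2-TZVP, the hydrogen member one of -35.6 kcal/mol: a difference of 1.5 kcal/mol, and the hydrogen member lies lower.

Taken at ωB97M-V/def2-TZVP, the reaction energy is -38.9 kcal/mol in the 4-nitrophenyl member's case and -39.2 kcal/mol in the hydrogen member's, 0.3 kcal/mol from each other: no lower member is named.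

The difference, the hydrogen member's reaction energy less the 4-nitrophenyl member's, is itself a reaction energy: that of a formal exchange, the hydrogen member's reaction run forwards and the 4-nitrophenyl member's run backwards.

As the level changes, the 4-nitrophenyl member's reaction energy shifts by -4.8 kcal/mol, the hydrogen member's by -3.6 kcal/mol; the difference reads -1.5 kcal/mol at M06-2X/def2-TZVP and -0.3 kcal/mol at ωB97M-V/def2-TZVP and so changes by 1.2 kcal/mol.

From 315 reactions of this class 533 pairs were formed and counted: by size, reaction energies shift by 4.8 kcal/mol in the median and differences change by 0.5 kcal/mol; eight in ten differences change by no more than 0.8 kcal/mol; 421 pairs can be ranked at M06-2X/def2-TZVP, and at ωB97M-V/def2-TZVP the ranking is unchanged in 389, reversed in none and lost, as too close, in 32; this pair is part of that count.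

If the pair is a new one of this class, take the difference at ωB97M-V/def2-TZVP to be its value at M06-2X/def2-TZVP: within 0.8 kcal/mol of that value eight times out of ten; the lower member stays the lower in 389 of 421 pairs that can be ranked; one reaction energy alone shifts by 4.8 kcal/mol in the median, at least double the 0.5 kcal/mol of a difference; agreement between the two settings is counted; the accuracy of either level is a separate matter.

The rule, applied to this pair, misses by 1.2 kcal/mol, outside the 0.8 kcal/mol allowed; the ranking that can be given at M06-2X/def2-TZVP, with the hydrogen member lower, is too close to call at ωB97M-V/def2-TZVP.

How often such an estimate holds was counted on some computed cases of the class; for further cases it may hold less often.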